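The forecaster could see two drawn structures, `OC[C@@H:7](O)[C:6]#[N:3]` and `OC[C@@H:7](O)[N+:3]#[C-:6]`, together with the bonds that change, the level of theory and the medium. It could see no geometry of the saddle point, no energy and no bond order. What the drawings show is plain enough. C7 carries a hydroxyl group and a hydroxymethyl group, and in the reactant it is bonded to the carbon end of the cyano group. In the product the same carbon is bonded to the nitrogen end, and the drawing then puts a formal positive charge on N3 and a formal negative charge on C6. C7-N3 forms and C7-C6 breaks. No second molecule takes part, and the three reacting atoms make up a three-membered ring at the transition state.

From this the forecaster reasoned toward a bridged arrangement. It pictured C7 sliding across the cyano group while partially bonded to both of its ends. The two partial bonds were therefore expected to look symmetric, with lengths close to one another. The forecaster thought that C7 would take on cationic character while the cyano fragment would behave almost like a held anion. The hydroxyl group on C7 was expected to ease this demand somewhat, while the hydroxymethyl group was expected to remain a spectator. The forecaster judged the isonitrile to be the weaker isomer. It reasoned that the barrier would have to cover that difference and, on top of it, the intrinsic cost of the bridged geometry. The forecaster held that an energy-consuming step should have a transition state resembling the product, so a late one was guessed.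

Geometry comes before energy. The reactant minimum has a C7-C6 distance of 1.48 Å at the reactant end of the path, and the other minimum has a C7-N3 distance of 1.44 Å at the product end of the path. Between them, the calculation gives C7-N3 at 2.11 Å and C7-C6 at 2.00 Å at the transition state. On the course of the path, along the path the bonds change in one stage.

How far each bond has gone requires a definition: by bond order is meant the Wiberg bond order in the IAO basis, by charge the IAO charge, at B3LYP-D3(BJ)/def2-SVP. At the saddle point the calculation gives a C7-N3 bond order of 0.28 at the transition state and a C7-C6 bond order of 0.41. Expressed as progress, C7-N3 has made 28% of its change in bond order, and C7-C6 has made 61% of its change in bond order. As an average, the two forming and breaking bonds have made 45% of their change in bond order on average. The calculation also assigns a synchronicity of 0.63 at the transition state.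

The charges speak to the question of how the three atoms share electron density. The migrating carbon starts with a charge of 0.06 e on C7 at the reactant end of the path, and the calculation then finds a charge of 0.21 e on C7 at the transition state. For the carbon end of the cyano group the calculation gives a charge of 0.10 e on C6 at the reactant end of the path and a charge of -0.16 e on C6 at the transition state. For the nitrogen end it gives a charge of -0.21 e on N3 at the reactant end of the path and a charge of -0.28 e on N3 at the transition state.

Only now does the question of height arise, and it needs a convention: energies are given in electronic energy at ωB97M-V/def2-TZVP//B3LYP-D3(BJ)/def2-SVP in the gas phase, unless something else is named, and a barrier is counted from the minimum at the reactant end of the path. The calculation gives a 50.9 kcal/mol barrier in electronic energy above the minimum at the reactant end of the path at ωB97M-V/def2-TZVP//B3LYP-D3(BJ)/def2-SVP in the gas phase. For the two isomers themselves it gives a reaction energy of 15.3 kcal/mol in electronic energy between the minima at the two ends of the path at ωB97M-V/def2-TZVP//B3LYP-D3(BJ)/def2-SVP in the gas phase.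

The guesses can be taken item by item. On the height of the saddle point, the blind forecast of 57.0 kcal/mol for the barrier in electronic energy above the minimum at the reactant end of the path at ωB97M-V/def2-TZVP//B3LYP-D3(BJ)/def2-SVP in the gas phase came out 6.1 kcal/mol too high. On the forming bond, the blind forecast of 1.84 Å for C7-N3 at the transition state came out 0.27 Å too short. On the breaking bond, the forecast of 1.85 Å for C7-C6 came out 0.15 Å too short, which counts as a hit. On the place of the saddle point along the path, the blind forecast that the transition state would be late does not hold: the transition state is central.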